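`Fc1ccccc1[C:7]#[N+:8][S-:3].c1coc([CH:6]=[CH2:9])n1>>Fc1ccccc1[C:7]1=[N:8][S:3][C@@H:6](c2ncco2)[CH2:9]1`

`Fc1ccccc1[C:7]#[N+:8][S-:3].C[CH:6]=[CH2:9]>>C[C@H:6]1[S:3][N:8]=[C:7](c2ccccc2F)[CH2:9]1`

Each of the two reactions drawn here, read from left to right, is a 1,3-dipolar cycloaddition of a nitrile sulfide to an alkene.

Common to the oxazol-2-yl member and the methyl member is the nitrile sulfide, the same molecule in both. Its reacting chain runs through C7, N8 and S3: C7 is triply bonded to N8, which carries the formal positive charge, and S3, bonded to N8, carries the formal negative charge. C7 also bears an aryl ring, and that ring has a fluorine on the carbon next to the one bonded to C7. The partner in each reaction is an alkene whose terminal methylene carbon, C9, is doubly bonded to C6. The same two bonds form in both members: C7-C9 joins the methylene end of the alkene to the carbon of the nitrile sulfide, and S3-C6 joins the sulfur to the other alkene carbon. No bond breaks as drawn; C7-N8 drops to a double bond and C9-C6 drops to a single bond.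

The one group that is changed sits directly on C6, an atom that gains a bond to S3. In the oxazol-2-yl member it is a five-membered ring of oxygen, nitrogen and three carbons, attached through the carbon between its oxygen and nitrogen; in the methyl member it is a methyl group. Each product is a five-membered ring of C7, N8, S3, C6 and C9, with a double bond between C7 and N8, the aryl ring on C7, the varied group on C6, and C9 as a ring methylene.

The energies at both levels rest on the geometries optimised at B3LYP-D3(BJ)/def2-SVP; the numbers compared are electronic energies in the gas phase; two barriers that lie 1.0 kcal/mol or less apart count as too close to call; the zero of both barriers is the separated molecules.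

For the oxazol-2-yl member the barrier at M06-2X/def2-TZVP is 8.7 kcal/mol, for the methyl member it is 10.9 kcal/mol; the oxazol-2-yl member's is the lower by 2.2 kcal/mol.

At ωB97M-V/def2-TZVP one finds a barrier of 7.1 kcal/mol for the oxazol-2-yl member and of 9.6 kcal/mol for the methyl member, a gap of 2.5 kcal/mol with the oxazol-2-yl member as the lower.

From M06-2X/def2-TZVP to ωB97M-V/def2-TZVP the oxazol-2-yl member's barrier moves by -1.6 kcal/mol and the methyl member's by -1.3 kcal/mol: the gap (the methyl member's barrier less the oxazol-2-yl member's) goes from +2.2 kcal/mol to +2.5 kcal/mol and so moves by 0.3 kcal/mol.

With 1,039 pairs of 586 reactions of this class counted, 1.3 kcal/mol is the median size of a barrier's move and 0.3 kcal/mol that of a gap's; eight of ten gaps move by 0.5 kcal/mol or less; where the gap is called at M06-2X/def2-TZVP, in 696 pairs, the order holds at ωB97M-V/def2-TZVP in 641, turns in none and is too close to call in 55; this pair is among those counted.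

When a further pair of the class is taken up, the gap at M06-2X/def2-TZVP carries over to ωB97M-V/def2-TZVP as it is, within 0.5 kcal/mol in eight cases of ten; a barrier by itself moves by 1.3 kcal/mol in the median, at least twice as far as a gap (0.3 kcal/mol); the 0.5 kcal/mol comes from the spread of the gaps' moves and holds nothing of the error of either level.

This pair's own move of the gap, 0.3 kcal/mol, lies within the 0.5 kcal/mol of eight in ten; and the order stands: the lower barrier is the oxazol-2-yl member's at M06-2X/def2-TZVP and at ωB97M-V/def2-TZVP.

How often such an estimate holds was counted on some computed cases of the class; for further cases it may hold less often.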